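Read with its reacting atoms labelled, the step is `N#Cc1ccc(-c2ccc[c:7]([N+:3]#[C-:5])c2)cc1>>N#Cc1ccc(-c2ccc[c:7]([C:5]#[N:3])c2)cc1`. The step drawn here, read from left to right, is a rearrangement of an isocyanide to a nitrile. On the left stands `[C-:5]#[N+:3][c:7]1cccc(-c2ccc(C#N)cc2)c1`, a biphenyl: two benzene rings joined by a single carbon-carbon bond, each ring carrying one further group. The ring that holds C7 bears the isocyanide group at that atom, and the link to the other ring stands meta to C7, with one ring carbon between them. Both ring positions ortho to C7 are unsubstituted. The other ring bears a cyano group para to the link. Within the isocyanide group, C7 is bonded to N3, N3 carries a formal positive charge, C5 carries a formal negative charge, and a triple bond joins N3 to C5, the terminal atom of the group. On the right stands `N#Cc1ccc(-c2ccc[c:7]([C:5]#[N:3])c2)cc1`, a biphenyl with two cyano groups, one on each ring. Each side holds one molecule, and the two molecules are isomers. In the product, C5 is the atom bonded to the ring at C7, N3 is the terminal atom of the new cyano group, and neither atom carries a formal charge. One bond forms and one breaks. C7-C5 forms, joining the ring carbon to the atom that is terminal on the left. C7-N3 breaks in the same step, and it leaves N3 bonded to C5 alone. A single level serves throughout, B3LYP-D3(BJ)/def2-SVP in the gas phase, for geometries and harmonic frequencies too; in this class one molecule becomes another; both reaction energies are taken between the reactant and the product, each at its lowest located minimum, the reactant side's energy being taken off the product side's; free energies are for ideal gases at 298.15 K, each species at 1 atm. A correction of +0.4 kcal/mol leads from this step's reaction energy of -19.1 kcal/mol in electronic energy to -18.7 kcal/mol in free energy. The number of molecules stays the same, so translation and nearly all rotation carry over: the entropy term alone comes to +0.1 kcal/mol; the remaining +0.3 kcal/mol of the correction comes from zero-point energy and thermal enthalpy. Class aside, over 14,077 computed steps in which one molecule becomes another, none larger than 26 non-hydrogen atoms, around a median of 0.0 kcal/mol, four in five of the corrections lie from -1.7 kcal/mol to +2.8 kcal/mol; a step of an unknown class can go by its electronic reaction energy alone, give or take 2.8 kcal/mol. Narrowed to this class (192 counted steps) the median correction is +0.4 kcal/mol and four in five fall between +0.1 kcal/mol and +0.5 kcal/mol; this step lies inside that range. With the class known, add 0.4 kcal/mol to a further step's electronic reaction energy to get the one in free energy, with a margin of 0.3 kcal/mol, that range's farthest reach from its median; it is the correction's spread that the margin measures: how accurate the reaction energy is at this level is another matter. Here the rule by the count of molecules leaves -19.1 kcal/mol as it stands, and the calculation gives -18.7 kcal/mol: a gap of 0.4 kcal/mol, inside that rule's margin of 2.8 kcal/mol. The class's rule on this step: -19.1 kcal/mol plus 0.4 kcal/mol gives -18.7 kcal/mol, which is the computed value to the tenth; here the class's rule comes nearer.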